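The reaction begins at the reactant end of the path, before any bond has started to change, with the left side of this drawing: `CC[CH:7]=[N+:8]=[N-:1].c1cc(C[C:2]#[CH:6])co1>>CC[C@H:7]1[N:8]=[N:1][C:2](Cc2ccoc2)=[CH:6]1`. Two partners stand there. In the diazo partner `CC[CH:7]=[N+:8]=[N-:1]`, C7 carries an ethyl group and one hydrogen and is double-bonded to N8; N8 holds a formal positive charge, and the terminal N1 holds a formal negative charge. In the alkyne `[CH:6]#[C:2]Cc1ccoc1`, the terminal C6 carries a hydrogen and is triple-bonded to C2, and C2 carries a methylene group that leads to a five-membered ring with one oxygen in it.

The step drawn here, read from left to right, is a 1,3-dipolar cycloaddition of a diazo compound to an alkyne.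

Comparing the two sides of the drawing gives the bonds that must change. C7-C6 forms and N1-C2 forms, two new bonds that join the partners at both ends. C7-N8 drops to a single bond, and C6-C2 goes from triple to double. The drawn product holds a five-membered ring running through C7, N8, N1, C2 and C6, with C7 now a stereocentre bearing the ethyl group, and with the methylene group still on C2. The ring with the oxygen stands outside all of these changes.

Two conventions hold from here on. For energies, unless something else is named, an energy here is an electronic energy at B3LYP-D3(BJ)/def2-SVP in the gas phase and a barrier is counted from the complex of the two partners. For bonds, bond orders are Wiberg bond orders in the IAO basis.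

How far apart do C7 and C6, and N1 and C2, stand at a point on the climb? In the calculation, at 25% of the stretch of the path in which the bonds change, the electronic energy at B3LYP-D3(BJ)/def2-SVP in the gas phase is 14.3 kcal/mol above the complex of the two partners, with C7-C6 at 2.29 Å (bond order 0.25), N1-C2 at 2.42 Å (0.19).

Where on the path does the transition state lie? In the computed path, the transition state lies at 29% of the stretch of the path in which the bonds change.

What does it cost to reach the transition state? The climb comes out as a 14.5 kcal/mol barrier at B3LYP-D3(BJ)/def2-SVP in the gas phase, in electronic energy, above the complex of the two partners. Beside it stands a 16.8 kcal/mol barrier at ωB97M-V/def2-TZVP//B3LYP-D3(BJ)/def2-SVP in the gas phase, in electronic energy, above the complex of the two partners.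

How far have the two forming bonds come at the transition state? Early or late is judged here by the bond orders: on average the two forming bonds have come 25% of their way at the transition state (early under 40%, late over 60%), which makes it early; the place on the way, in per cent of the stretch, is a second measure. The path has a single stage.

Where do C7-C6 and N1-C2 stand on the far side of the transition state? Here the calculation finds that at 75% of the stretch of the path in which the bonds change, the electronic energy at B3LYP-D3(BJ)/def2-SVP in the gas phase is 20.2 kcal/mol below the complex of the two partners, with C7-C6 at 1.67 Å (bond order 0.91), N1-C2 at 1.91 Å (0.74).

The path goes on beyond the point at 75% of that stretch: the energy there is still 34.1 kcal/mol above the minimum at the product end of the path. The calculation gives a reaction energy of -54.3 kcal/mol at B3LYP-D3(BJ)/def2-SVP in the gas phase, in electronic energy, between the minima at the two ends of the path.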